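The question: how high is the barrier of the step below, and what does that number depend on? The reaction as drawn is `c1cncc(-c2cc[c:9]([N:6]=[N+:3]=[N-:2])[n:4]c2)c1>>c1cncc(-c2cc[c:9]3[n:6][n:3][n:2][n:4]3c2)c1`. In the reactant C9 carries the azide group through N6, and the chain runs on from N6 to N3 to the terminal N2. Next to C9 in the same six-membered ring stands the ring nitrogen N4. The ring carbon opposite C9 carries a second pyridine ring. The new bond of the step is N4-N2. The drawn product has a five-membered ring with four nitrogens and one carbon, fused to the six-membered ring. The step drawn here, read from left to right, is an azide-tetrazole ring closure.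

The forecaster reasoned that N4 would act as a nucleophile toward N2. The forecaster expected the reaction energy to be a balance. It reasoned that the new ring should bring stabilisation and a new bond, while the pyridine ring would give up some of its own stabilisation. It thought that the pyridyl group should pull density from N4 and weaken it as a nucleophile. That should tilt the balance back toward the open azide and add to the barrier. The forecaster expected the closure to end below the azide. It expected the barrier to come from bending the azide, from partial loss of the pyridine ring's stabilisation and from forming a weak nitrogen-nitrogen bond.

How high the saddle point stands needs a convention. Unless something else is named, an energy here is an electronic energy at ωB97M-V/def2-TZVP on geometries from B3LYP-D3(BJ)/def2-SVP in the gas phase, and a barrier is counted from the reactant at its lowest located minimum. The calculation finds a barrier in electronic energy above the reactant at its lowest located minimum at ωB97M-V/def2-TZVP//B3LYP-D3(BJ)/def2-SVP in the gas phase that comes to 20.3 kcal/mol. The blind forecast of 22.0 kcal/mol for the barrier in electronic energy above the reactant at its lowest located minimum at ωB97M-V/def2-TZVP//B3LYP-D3(BJ)/def2-SVP in the gas phase was 1.7 kcal/mol too high, which counts as a hit.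

That figure is a bare electronic energy, and the other kinds of energy come next. First on the ladder stands a barrier in electronic energy with zero-point energy above the reactant at its lowest located minimum at ωB97M-V/def2-TZVP//B3LYP-D3(BJ)/def2-SVP in the gas phase that comes to 19.8 kcal/mol. Going from electronic energy to electronic energy with zero-point energy at B3LYP-D3(BJ)/def2-SVP in the gas phase moves the barrier, counted from the reactant at its lowest located minimum, by 0.5 kcal/mol, which counts as about the same. The enthalpy of activation is the difference in enthalpy between the saddle point and the reactant: electronic energy plus zero-point and thermal energy, taken at each end. Next stands a barrier in enthalpy above the reactant at its lowest located minimum at ωB97M-V/def2-TZVP//B3LYP-D3(BJ)/def2-SVP in the gas phase that comes to 19.2 kcal/mol. Going from electronic energy to enthalpy at B3LYP-D3(BJ)/def2-SVP in the gas phase lowers the barrier, counted from the reactant at its lowest located minimum, by 1.1 kcal/mol. Then comes a barrier in free energy (harmonic, 1 atm) above the reactant at its lowest located minimum at ωB97M-V/def2-TZVP//B3LYP-D3(BJ)/def2-SVP in the gas phase that comes to 20.6 kcal/mol. The treatment of low modes brings a barrier in free energy (low modes after Grimme, 1 atm) above the reactant at its lowest located minimum at ωB97M-V/def2-TZVP//B3LYP-D3(BJ)/def2-SVP in the gas phase that comes to 20.4 kcal/mol. The standard state brings a barrier in free energy (harmonic, 1 M) above the reactant at its lowest located minimum at ωB97M-V/def2-TZVP//B3LYP-D3(BJ)/def2-SVP in the gas phase that comes to 20.6 kcal/mol. Its counterpart is a barrier in free energy (low modes after Grimme, 1 M) above the reactant at its lowest located minimum at ωB97M-V/def2-TZVP//B3LYP-D3(BJ)/def2-SVP in the gas phase that comes to 20.4 kcal/mol.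

The level of theory is the next thing to vary. The barrier in electronic energy above the reactant at its lowest located minimum in the gas phase, always with the saddle point and the minima on both sides as optimised at B3LYP-D3(BJ)/def2-SVP, comes to 20.9 kcal/mol at B3LYP-D3(BJ)/def2-SVP, 18.0 kcal/mol at B3LYP-D3(BJ)/6-31G(d), 20.7 kcal/mol at B3LYP-D3(BJ)/def2-TZVP, 22.8 kcal/mol at M06-2X/6-311+G(d,p) and 20.3 kcal/mol at ωB97M-V/def2-TZVP. Taking the changes one at a time, in electronic energy in the gas phase, the change from B3LYP-D3(BJ)/def2-SVP to B3LYP-D3(BJ)/6-31G(d)//B3LYP-D3(BJ)/def2-SVP lowers the barrier, counted from the reactant at its lowest located minimum, by 2.8 kcal/mol. Then, in electronic energy in the gas phase, the change from B3LYP-D3(BJ)/def2-SVP to B3LYP-D3(BJ)/def2-TZVP//B3LYP-D3(BJ)/def2-SVP moves the barrier, counted from the reactant at its lowest located minimum, by 0.1 kcal/mol, which counts as about the same. And in electronic energy in the gas phase, the change from B3LYP-D3(BJ)/def2-SVP to M06-2X/6-311+G(d,p)//B3LYP-D3(BJ)/def2-SVP raises the barrier, counted from the reactant at its lowest located minimum, by 1.9 kcal/mol.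

What remains is where the step leads. The path ends with a -3.8 kcal/mol reaction energy in electronic energy between the minima at the two ends of the path at ωB97M-V/def2-TZVP//B3LYP-D3(BJ)/def2-SVP in the gas phase. The same two ends show a 2.1 kcal/mol reaction energy in electronic energy between the minima at the two ends of the path at B3LYP-D3(BJ)/def2-SVP in the gas phase. The closure also has a -3.9 kcal/mol reaction energy in electronic energy between the separate, relaxed molecules of the two sides at ωB97M-V/def2-TZVP//B3LYP-D3(BJ)/def2-SVP in the gas phase. The blind forecast of -4.0 kcal/mol for the reaction energy in electronic energy between the separate, relaxed molecules of the two sides at ωB97M-V/def2-TZVP//B3LYP-D3(BJ)/def2-SVP in the gas phase was 0.1 kcal/mol too low, which counts as a hit.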